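`CCC(=O)[C@@:6]1(CC)[CH2:7][C:2](=O)[O:1]1`

A: The bonds to watch are C7-C6 and O1-C2, in `CCC(=O)[C@@:6]1(CC)[CH2:7][C:2](=O)[O:1]1>>CCC(=O)[C:6](CC)=[O:1].O=[C:2]=[CH2:7]`.

B: What happens to each of them, and to the bonds between those atoms?

A: C7-C6 breaks and O1-C2 breaks. C7-C2 rises to a double bond, and C6-O1 rises to a double bond.

B: Read me the reactant.

A: `CCC(=O)[C@@:6]1(CC)[CH2:7][C:2](=O)[O:1]1` has a four-membered ring of O1, C2, C7 and C6. C2 carries the exocyclic carbonyl oxygen, C7 is a ring methylene, and C6 bears an ethyl group and a propanoyl group besides its ring bonds.

B: So the ring opens into two molecules?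

A: Yes. `[CH2:7]=[C:2]=O` takes C2 and C7 with the exocyclic oxygen, and `CCC(=O)[C:6](=[O:1])CC` takes C6 and O1, so the new carbonyl at C6 stands next to the propanoyl carbonyl.

A: As drawn, from left to right, this step is a [2+2] cycloreversion of a beta-lactone to a ketene and a carbonyl compound.

B: Where do the structures come from?

A: The saddle point, with the propanoyl carbonyl s-trans to the forming C6-O1 double bond, and the minima on both sides were optimised at B3LYP-D3(BJ)/def2-SVP in the gas phase. B3LYP-D3(BJ)/6-31G(d) and ωB97X-D/def2-SVP are single points on those geometries.

B: Then three questions are open. How high is the saddle point above the reactant? How far does that number depend on the level? What is the reaction energy at each level?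

A: The convention comes beforehand: energies are given in electronic energy at B3LYP-D3(BJ)/def2-SVP in the gas phase, unless something else is named, and a barrier is counted from the reactant at its lowest located minimum.

B: Start with the level that has another basis set. What does that change do to the barrier?

A: In electronic energy in the gas phase, the change from B3LYP-D3(BJ)/def2-SVP to B3LYP-D3(BJ)/6-31G(d)//B3LYP-D3(BJ)/def2-SVP moves the barrier, counted from the reactant at its lowest located minimum, by 0.4 kcal/mol, which counts as about the same.

B: And the level with another functional on the same basis set?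

A: In electronic energy in the gas phase, the change from B3LYP-D3(BJ)/def2-SVP to ωB97X-D/def2-SVP//B3LYP-D3(BJ)/def2-SVP raises the barrier, counted from the reactant at its lowest located minimum, by 9.5 kcal/mol.

B: Now the barriers themselves, level by level.

A: On the geometries optimised at B3LYP-D3(BJ)/def2-SVP, the saddle point's and those of the minima on both sides, the barrier in electronic energy above the reactant at its lowest located minimum in the gas phase comes to 52.6 kcal/mol at B3LYP-D3(BJ)/def2-SVP, 52.2 kcal/mol at B3LYP-D3(BJ)/6-31G(d) and 62.2 kcal/mol at ωB97X-D/def2-SVP.

B: Last, the two sides as separate molecules: the ring on the left, the pair `CCC(=O)C(=O)CC` and `C=C=O` on the right. What stands between them?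

A: The step carries a 29.8 kcal/mol reaction energy in electronic energy between the separate, relaxed molecules of the two sides at B3LYP-D3(BJ)/def2-SVP in the gas phase. Next comes a 31.2 kcal/mol reaction energy in electronic energy between the separate, relaxed molecules of the two sides at B3LYP-D3(BJ)/6-31G(d)//B3LYP-D3(BJ)/def2-SVP in the gas phase. Then comes a 35.1 kcal/mol reaction energy in electronic energy between the separate, relaxed molecules of the two sides at ωB97X-D/def2-SVP//B3LYP-D3(BJ)/def2-SVP in the gas phase.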